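Let us put the reaction on the board, drawn for the nitro member: `C[C:6]#[N+:2][CH2-:9].C/[CH:8]=[CH:4]\[N+](=O)[O-]>>C[C:6]1=[N:2][CH2:9][C@H:4]([N+](=O)[O-])[C@@H:8]1C`. On the one side we have `C[C:6]#[N+:2][CH2-:9]`, with a methyl group on C6 and a methylene end at C9, the two carbons joined through N2. On the other side we have `C/[CH:8]=[CH:4]\[N+](=O)[O-]`, where C8 carries a methyl group and C4 carries the nitro group, and the two carbons share a double bond. Two bonds form, C6-C8 and C9-C4. The product `CC1=NC[C@H]([N+](=O)[O-])[C@@H]1C` has a five-membered ring.

Now we make one change. We take the nitro group off C4 and put a trifluoromethyl group there, which gives `C/C=C\C(F)(F)F`. The other partner stays as it is. The change sits directly on an atom that gains a bond.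

What should this change do? The forecaster reasoned that a nitro group would conjugate with the alkene and pull its vacant orbital down strongly. It reasoned that a trifluoromethyl group would withdraw inductively only and lower that orbital much less. The forecaster expected this electronic difference to outweigh everything else. It expected the nitro member to have the clearly lower barrier. It also expected the gap to be as large as it typically is between a conjugating group and an inductive one in cycloadditions of this kind.

Unless something else is named, barriers are counted from the separated molecules and given in electronic energy, in the gas phase, at ωB97M-V/def2-TZVP//B3LYP-D3(BJ)/def2-SVP. Now the two barriers: the blind forecast that the nitro member would have the lower barrier holds: the barrier in electronic energy above the separated molecules at ωB97M-V/def2-TZVP//B3LYP-D3(BJ)/def2-SVP in the gas phase for the trifluoromethyl member, 2.1 kcal/mol, is higher than that for the nitro member, -1.1 kcal/mol. Put as one difference, the barrier in electronic energy above the separated molecules at ωB97M-V/def2-TZVP//B3LYP-D3(BJ)/def2-SVP in the gas phase of the nitro member lies 3.2 kcal/mol below that of the trifluoromethyl member. The blind forecast of 7.0 kcal/mol for the gap by which the nitro member would lie below the other, both barriers taken in electronic energy above the separated molecules at ωB97M-V/def2-TZVP//B3LYP-D3(BJ)/def2-SVP in the gas phase, came out 3.8 kcal/mol too large.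

We walk through the two transition states now, one bond at a time. The changed group sits on C4. We ask about C9-C4 at this point. C9-C4 at the transition state of the nitro member, 2.74 Å, is longer than that bond at the transition state of the trifluoromethyl member, 2.62 Å. Then we move across the alkene to C8, with its methyl group, and ask the same of C6-C8. C6-C8 at the transition state of the trifluoromethyl member, 2.38 Å, is longer than that bond at the transition state of the nitro member, 2.32 Å. We can also stand inside each member and compare its two new bonds. C9-C4 at the transition state of the nitro member, 2.74 Å, is longer than C6-C8, 2.32 Å, and C6-C8 at the transition state of the trifluoromethyl member, 2.38 Å, is shorter than C9-C4, 2.62 Å.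

Before we turn to the atoms, we fix our terms: by bond order is meant the Wiberg bond order in the IAO basis, by charge the IAO charge, at B3LYP-D3(BJ)/def2-SVP. The atom that carries the change comes next, and we read its charge in both members. The charge on C4 at the transition state of the trifluoromethyl member, -0.27 e, is more negative than that at the transition state of the nitro member, -0.17 e. For the remaining carbons of the new bonds, the two members are about the same in the charge on C6, the charge on C9 and the charge on C8, all at the transition state. As for the position along the path, the transition state is early in both members.

We go on to where the step ends, at the ring: the reaction energy in electronic energy between the separate, relaxed molecules of the two sides at ωB97M-V/def2-TZVP//B3LYP-D3(BJ)/def2-SVP in the gas phase for the trifluoromethyl member, -80.0 kcal/mol, and that for the nitro member, -80.7 kcal/mol, are about the same. We also have a second pair of barriers to set beside the first: the barrier in electronic energy above the separated molecules at B3LYP-D3(BJ)/def2-SVP in the gas phase for the trifluoromethyl member, -1.4 kcal/mol, is higher than that for the nitro member, -4.5 kcal/mol.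

Does the C6-C8 distance at the transition state go along with the barrier here?

In this pair the lower barrier in electronic energy above the separated molecules at ωB97M-V/def2-TZVP//B3LYP-D3(BJ)/def2-SVP in the gas phase goes with the shorter C6-C8 distance at the transition state.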